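`CC=[C:6]=[O:8].C[C:5](F)=[C:4]=O`

Notes to self on this ketene pair. C5 carries a methyl group and a fluorine and sits next to C4, the central carbon of its ketene. C6, the central carbon of the other ketene, carries O8 and is double-bonded to a carbon that bears one methyl group. The reaction as drawn: `CC=[C:6]=[O:8].C[C:5](F)=[C:4]=O>>C/C=[C:6]1/[O:8][C:4](=O)[C@:5]1(C)F`. As drawn, from left to right, this step is a [2+2] cycloaddition of two ketenes to a 4-alkylidene beta-lactone (the diketene type). C5-C6 and C4-O8 form, while C5-C4 and C6-O8 each drop to a single bond. The product ring has four members.

What should this cost? The forecaster reasoned that two orthogonal pi systems must twist into a four-membered arrangement. It expected the fluorine on C5 to activate C4 and lower the barrier slightly. It expected the quaternary center forming at C5 to push the barrier back up. For the overall energy, the forecaster reasoned that two cumulated double bonds are traded for two single bonds, an ester carbonyl and an enol-ether-type alkene. That trade should be favourable, but the four-membered ring and the quaternary carbon should eat into it. The forecaster expected a clearly downhill reaction.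

Now the height of the climb. The level is ωB97M-V/def2-TZVP//B3LYP-D3(BJ)/def2-SVP in the gas phase and the energies are given in electronic energy, unless something else is named; a barrier is counted from the separated molecules. The calculation gives a barrier of 17.3 kcal/mol in electronic energy above the separated molecules at ωB97M-V/def2-TZVP//B3LYP-D3(BJ)/def2-SVP in the gas phase. As for that climb, the blind forecast of 30.0 kcal/mol for the barrier in electronic energy above the separated molecules at ωB97M-V/def2-TZVP//B3LYP-D3(BJ)/def2-SVP in the gas phase was 12.7 kcal/mol too high.

A second place to start the count comes next. From there the calculation reports a barrier of 20.5 kcal/mol in electronic energy above the complex of the two partners at ωB97M-V/def2-TZVP//B3LYP-D3(BJ)/def2-SVP in the gas phase. The gap between the two starting points can also be read on the structures' own level. Counted from the complex of the two partners the barrier in electronic energy at B3LYP-D3(BJ)/def2-SVP in the gas phase is 5.4 kcal/mol higher than counted from the separated molecules. One caution: in a basis of this size each partner borrows the other's basis functions once the two are close, which lowers the complex and the transition state by a few kcal/mol against the separated molecules (basis-set superposition).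

Next, other levels on unchanged structures. Keeping the structures of the saddle point and of the minima on both sides as B3LYP-D3(BJ)/def2-SVP gave them, the barrier in electronic energy above the separated molecules in the gas phase is 14.4 kcal/mol at B3LYP-D3(BJ)/def2-SVP, 18.1 kcal/mol at B3LYP/6-31G(d), 17.3 kcal/mol at ωB97X-D/def2-SVP, 20.0 kcal/mol at ωB97X-D/def2-TZVP and 17.3 kcal/mol at ωB97M-V/def2-TZVP. Each one can also be read as a shift. Set against B3LYP-D3(BJ)/def2-SVP, B3LYP/6-31G(d)//B3LYP-D3(BJ)/def2-SVP raises the barrier, counted from the separated molecules, by 3.8 kcal/mol, both in electronic energy in the gas phase. Likewise, set against B3LYP-D3(BJ)/def2-SVP, ωB97X-D/def2-SVP//B3LYP-D3(BJ)/def2-SVP raises the barrier, counted from the separated molecules, by 3.0 kcal/mol, both in electronic energy in the gas phase. And set against B3LYP-D3(BJ)/def2-SVP, ωB97X-D/def2-TZVP//B3LYP-D3(BJ)/def2-SVP raises the barrier, counted from the separated molecules, by 5.6 kcal/mol, both in electronic energy in the gas phase.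

For acetonitrile, going from the gas phase to a conductor-like polarizable continuum model of acetonitrile at B3LYP-D3(BJ)/def2-SVP, in electronic energy, moves the barrier, counted from the separated molecules, by 0.2 kcal/mol, which counts as about the same; going from the gas phase to the SMD (solvation model based on density) continuum model of acetonitrile at B3LYP-D3(BJ)/def2-SVP, in electronic energy, moves the barrier, counted from the separated molecules, by 0.2 kcal/mol, which counts as about the same. For toluene, going from the gas phase to a conductor-like polarizable continuum model of toluene at B3LYP-D3(BJ)/def2-SVP, in electronic energy, moves the barrier, counted from the separated molecules, by 0.1 kcal/mol, which counts as about the same; going from the gas phase to the SMD (solvation model based on density) continuum model of toluene at B3LYP-D3(BJ)/def2-SVP, in electronic energy, moves the barrier, counted from the separated molecules, by 0.2 kcal/mol, which counts as about the same.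

Then where the step leads. The path closes with a reaction energy in electronic energy between the minima at the two ends of the path at ωB97M-V/def2-TZVP//B3LYP-D3(BJ)/def2-SVP in the gas phase that comes to -39.5 kcal/mol. The geometry's own level has a reaction energy in electronic energy between the minima at the two ends of the path at B3LYP-D3(BJ)/def2-SVP in the gas phase that comes to -36.1 kcal/mol. Between the two sides as separate species, the calculation arrives at a reaction energy in electronic energy between the separate, relaxed molecules of the two sides at ωB97M-V/def2-TZVP//B3LYP-D3(BJ)/def2-SVP in the gas phase that comes to -42.8 kcal/mol. The blind forecast of -25.0 kcal/mol for the reaction energy in electronic energy between the separate, relaxed molecules of the two sides at ωB97M-V/def2-TZVP//B3LYP-D3(BJ)/def2-SVP in the gas phase was 17.8 kcal/mol too high.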